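`C=[CH:4][O:8]C.N[CH:9]=[O:6]`

The bonds that have to be made and broken, O8-C9, C4-O6 and C4-O8, can be read from the drawn reaction `C=[CH:4][O:8]C.N[CH:9]=[O:6]>>C=[CH:4][O:6][C@@H:9](N)[O:8]C`. The bonds that change in this step: two carbon-oxygen bonds form, a carbon-oxygen bond breaks and a carbon-oxygen double bond becomes a single bond; the members of its class, steps that start from two molecules, drawn from a public data set and recomputed here, share this pattern. The sorting looks at the changing bonds and at which of them share an atom, at nothing beyond in the molecules; the members hold up to 10 non-hydrogen atoms.

What are the two molecules? One is methyl vinyl ether: C4 is the inner carbon of the vinyl group, joined by a double bond to a methylene end and bearing one hydrogen, and O8 links C4 to a methyl group. The other is formamide: C9 bears one hydrogen and an amino group and is doubly bonded to O6.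

Which atom goes where? O8, with its methyl group, passes from C4 to C9: C4-O8 breaks and O8-C9 forms. O6 becomes attached to C4: C4-O6 forms, and C9-O6 drops to a single bond.

What shape do the reacting atoms take? At the saddle point C4, O8, C9 and O6 form a ring of four atoms.

What is new in the product? O6 now bridges the vinyl carbon C4 and C9, and C9 is a stereocentre bearing hydrogen, the amino group, O6 and the methoxy oxygen O8.

The geometries come from B3LYP-D3(BJ)/def2-SVP; the barriers, electronic energies in the gas phase, count from the separated molecules.

This step's barrier is 71.1 kcal/mol at M06-2X/def2-TZVP and 68.6 kcal/mol at ωB97M-V/def2-TZVP: it moves by -2.5 kcal/mol. Among the 102 steps of its class computed alike the median move is -2.1 kcal/mol; between -3.4 kcal/mol and -1.1 kcal/mol lie eight of ten: this step lies inside that span. What carries over to a next step computed alike is the barrier at M06-2X/def2-TZVP plus the class's median, with an allowance of 1.3 kcal/mol, as an estimate of the barrier at ωB97M-V/def2-TZVP: of the steps counted, eight of ten or more bear that out. If nothing is added, this step's barrier at M06-2X/def2-TZVP is 2.5 kcal/mol off the one at ωB97M-V/def2-TZVP; the sum with the median, 69.0 kcal/mol, is 0.4 kcal/mol off, within the allowance. This step is itself among the 102 steps counted.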